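A: `[H]/[N:1]=[CH:3]/[CH:11]1O[CH:5]1[CH:14](C)C>>C[C:14](C)=[CH:5]O/[CH:11]=[CH:3]\[NH2:1]` is the first reaction, and `C[C:7](=[C:6]=N)/[CH:2]=[CH:12]\C>>[H]/N=[C:6]1\[C:7](C)=[CH:2][CH:12]1C` is the second reaction.
B: Take the three-membered ring of the first reaction. Say what sits on C11 and what sits on C5.
A: `[H]/[N:1]=[CH:3]/[CH:11]1O[CH:5]1[CH:14](C)C` is an oxirane: its ring is made of C11, an oxygen atom and C5. C11 bears an imine group, in which C3 is doubly bonded to N1; C3 carries one hydrogen and N1 carries one hydrogen. C5 bears an isopropyl group, that is C14 with two methyl groups and the hydrogen H14.
B: Name the bonds of the ring and of C14 that go.
A: C5-C11 breaks, the carbon-carbon side of the oxirane, and the oxygen keeps both of its carbon neighbours. C14-H14 breaks, and N1-H14 forms: H14 leaves the isopropyl carbon and ends on the imine nitrogen.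
B: Count the atoms from N1 round to H14.
A: N1, C3, C11, C5, C14 and H14: at the saddle point the reacting atoms form a ring of six atoms. The double bonds move along that ring. C14-C5 rises to a double bond, C11-C3 rises to a double bond, and N1-C3 drops to a single bond.
B: Describe what stands around the oxygen at the end.
A: `C[C:14](C)=[CH:5]O/[CH:11]=[CH:3]\[NH2:1]` is an open chain; the oxirane ring is gone. The oxygen now joins two alkene carbons, C5 and C11. Beyond C5 stands C14 with its two methyl groups; beyond C11 stands C3, which carries N1. N1 holds two hydrogens, the former H14 among them, and is an amino group where an imine stood at the start.
B: H14 and the oxirane bond are clear. State the method for the path.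
A: The level is ωB97M-V/def2-TZVP on geometries from B3LYP-D3(BJ)/def2-SVP in the gas phase throughout; each barrier is counted from the minimum at the reactant end of the path. A frequency calculation at B3LYP-D3(BJ)/def2-SVP gives the zero-point and thermal terms; the temperature is 298.15 K. For the first reaction, in kcal/mol: 40.4 in electronic energy, 36.4 with zero-point energy, 36.1 as an enthalpy, 37.2 as a free energy (harmonic, 1 atm), 36.9 as a free energy (low modes after Grimme, 1 M).
B: Now the two double bonds that meet at C6 in the second reaction.
A: `C[C:7](=[C:6]=N)/[CH:2]=[CH:12]\C` is a ketenimine. C6 stands between two double bonds, one to C7 and one to a nitrogen that carries a hydrogen. C7 bears a methyl group and the alkene carbon C2; C2 is doubly bonded to C12, and C12 bears another methyl group. C6, C7, C2 and C12 make a chain of four carbons.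
B: Then C12 and C6 are the ends of that chain. Say what happens between them.
A: C12-C6 forms, and it is the one bond that forms; no bond breaks. C7-C6 drops to a single bond, C7-C2 rises to a double bond, and C2-C12 drops to a single bond. At the saddle point the reacting atoms form a ring of four atoms.
B: What becomes of the nitrogen on C6?
A: It stays doubly bonded to C6 and keeps its hydrogen. `[H]/N=[C:6]1\[C:7](C)=[CH:2][CH:12]1C` is a four-membered carbon ring with one double bond inside it, between C7 and C2, and an imine group outside it at C6. The methyl groups on C7 and C12 are still there.
A: The barrier of the second reaction, kind by kind, in kcal/mol: 37.7 (electronic energy), 36.7 (with zero-point energy), 36.2 (enthalpy), 37.5 (free energy, harmonic, 1 atm), 37.2 (free energy, low modes after Grimme, 1 M).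
B: The oxirane goes in by itself, and the ketenimine goes in by itself.
A: A move of the standard state from 1 atm to 1 M changes neither free-energy barrier: one species goes in and one saddle point comes out in each reaction. The low modes' treatment after Grimme moves the first reaction's barrier by about -0.3 and the second's by about -0.2 kcal/mol in the last step, apart from the standard state.
B: Set the two drawings side by side, group by group, starting with the nitrogen.
A: Both molecules hold six carbons and one nitrogen, and in both the nitrogen starts with a double bond to carbon and one hydrogen. In the first reaction that nitrogen ends in an amino group; in the second reaction it is still an imine nitrogen at the end. The first reaction has an oxygen atom, the second reaction has none. In the first reaction a three-membered ring opens to a chain; in the second reaction a chain closes to a four-membered ring. In the first reaction two bonds break and one forms; in the second reaction one bond forms. On the hydrogen atoms, one or more of the bonds that form or break in the first reaction end at a hydrogen atom, in the second reaction none does; both start from one molecule and end as one.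
B: Put the opening of the oxirane next to the closure of the carbon ring.
A: For the ring opening and the ring closure, the first reaction's barrier is the higher by 2.7 kcal/mol in electronic energy; in free energy (low modes after Grimme, 1 M) no more than 1.0 kcal/mol lies between the two. H14 travels from C14 to N1, and among the 624 reactions from one molecule, where a hydrogen goes from carbon to nitrogen, the zero-point step has a median of -3.9 and its first and last tenth at -4.9 and -3.1 kcal/mol: the first reaction's, -4.0 kcal/mol, lies between these two tenths. The closure of C12 onto C6 involves carbon atoms alone: -1.0 kcal/mol is the second reaction's zero-point step; the 2,894 reactions from one molecule with no hydrogen among the atoms whose bonds form or break, whose changing bonds close a ring of four, have a median of -1.9, with the first tenth at -3.3 and the last at -0.8 kcal/mol: it lies between the two tenths.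
B: Keep H14 in view and go on.
A: Side by side, adding zero-point energy moves the first reaction's barrier by -4.0 and the second reaction's by -1.0 kcal/mol: the first reaction's step is the lower by 3.0 kcal/mol. Counting bonds to hydrogen off the drawings gives eleven in the oxirane and nine in the ketenimine, and the first reaction has eleven modes above 2,500 cm-1 in the reactant and ten at the saddle point; the second has nine and nine; in both the first count equals the number of bonds to hydrogen atoms. C14-H14 is the bond to hydrogen that breaks, and of the two zero-point steps the modes above 2,500 cm-1 give -4.1 in the first reaction and -0.2 kcal/mol in the second, 3.9 kcal/mol apart, the lower in the first reaction; all other modes together give +0.1 in the first and -0.8 kcal/mol in the second. With H14 on one side and carbon atoms alone on the other, the zero-point step is the lower where a hydrogen is among the atoms whose bonds form or break, as in 79 of 100 pairs of this kind. The modes above 2,500 cm-1 are the stretches of the bonds to hydrogen; in the first reaction the one such bond that breaks has no stretch of that kind at the saddle point: it has become the motion over the barrier, which carries no zero-point energy: so the first reaction's barrier with zero-point energy falls.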